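The question is which bonds change in `COc1ccc([C:5](=[O:6])[CH:9]=[C:3]=[O:1])cc1.[CH:4]#[CH:10]>>COc1ccc(-[c:5]2[o:6][cH:4][cH:10][c:3](=[O:1])[cH:9]2)cc1`, how high the barrier stands and where the transition state lies.

C5 carries the methoxyphenyl ring and the carbonyl oxygen O6, and it is bonded to C9, a carbon with one hydrogen. C9 is joined to C3, the central carbon of the ketene, which bears the oxygen O1. C4 and C10 are the two carbons of acetylene, each with one hydrogen, linked by a triple bond. Two bonds form: O6-C4 and C3-C10. The drawn product holds a ring of six members. O1 stays on C3 as a carbonyl oxygen. As drawn, from left to right, this step is a [4+2] cycloaddition of an alpha-oxoketene with an alkyne to a 4H-pyran-4-one.

From the structures one would expect a four-atom unit running from O6 through C5 and C9 to C3 to meet the two carbons of acetylene. The forecaster reasoned that C3 would bond readily to the pi electrons of the alkyne. The forecaster argued that O6 would have to wait until charge had been pushed onto the acetylene fragment. C3-C10 should therefore change before O6-C4, in one continuous stage with no intermediate. The forecaster expected a barrier raised by the strong triple bond of acetylene and kept below that of an all-carbon cycloaddition by the reactive ketene carbon. A strongly exothermic ring closure to a stable pyranone should place the transition state roughly midway along the path, and the forecaster concluded that it would be central.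

The path can now be followed. For the bonds, by bond order is meant the Wiberg bond order in the IAO basis, by charge the IAO charge. For the energies, barriers are counted from the complex of the two partners; unless something else is named they are given in electronic energy, in the gas phase, at B3LYP-D3(BJ)/def2-SVP. The pairs to watch are O6 with C4 and C3 with C10. 1% into the stretch of the path in which the bonds change, the electronic energy at B3LYP-D3(BJ)/def2-SVP in the gas phase stands at 14.1 kcal/mol above the complex of the two partners; O6-C4 is 2.38 Å long (bond order 0.05), C3-C10 is 2.47 Å long (0.08).

Where does the transition state lie? The transition state lies at 32% of the stretch of the path in which the bonds change. On its character, the blind forecast that the transition state would be central does not hold: judged by how far the bond changes have come at the transition state, 24% on average (under 40% early, over 60% late), the transition state is early; the per cent of the stretch says where it lies on the way, which is another measure.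

How high does it stand? The calculation gives a barrier in electronic energy above the complex of the two partners at ωB97M-V/def2-TZVP//B3LYP-D3(BJ)/def2-SVP in the gas phase that comes to 26.5 kcal/mol. The path itself has a barrier in electronic energy above the complex of the two partners at B3LYP-D3(BJ)/def2-SVP in the gas phase that comes to 20.6 kcal/mol. The blind forecast of 27.0 kcal/mol for the barrier in electronic energy above the complex of the two partners at B3LYP-D3(BJ)/def2-SVP in the gas phase lies 6.4 kcal/mol over the calculated value.

Do C3-C10 and O6-C4 change together or one after the other? The blind forecast that C3-C10 would change before O6-C4 along the path stays open: the calculation does not settle it. On the shape of the path, the forecast that the path would run in one stage holds: the path has a single stage.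

Now O6-C4 and C3-C10 once more. 99% into the stretch of the path in which the bonds change, the electronic energy at B3LYP-D3(BJ)/def2-SVP in the gas phase stands at 43.2 kcal/mol below the complex of the two partners; O6-C4 is 1.46 Å long (bond order 1.01), C3-C10 is 1.51 Å long (1.02). The point at 99% of that stretch is not the path's end: its energy stands 15.2 kcal/mol above the minimum at the product end of the path. The step has a -58.4 kcal/mol reaction energy in electronic energy between the minima at the two ends of the path at B3LYP-D3(BJ)/def2-SVP in the gas phase.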